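`CCS/[CH:3]=[CH:7]/[CH:5]=[CH2:8].COC(=O)C[CH:4]=[O:9]`

The ethylthio group sits on C3, one end of the diene chain in `CCS/[CH:3]=[CH:7]/[CH:5]=[CH2:8]`, and the other end, C8, is a bare methylene. In `COC(=O)C[CH:4]=[O:9]` the aldehyde carbon C4 bears a methylene that leads to the methyl ester, and O9 is the carbonyl oxygen. The step as drawn is `CCS/[CH:3]=[CH:7]/[CH:5]=[CH2:8].COC(=O)C[CH:4]=[O:9]>>CCS[C@@H:3]1[CH:7]=[CH:5][CH2:8][C@@H:4](CC(=O)OC)[O:9]1`.

The step drawn here, read from left to right, is a hetero-Diels-Alder reaction of a diene with a heterodienophile.

Which bonds change? C8-C4 and C3-O9 form, closing a six-membered ring of C3, C7, C5, C8, C4 and O9. C4-O9, C7-C3 and C8-C5 each drop to a single bond, and C5-C7 rises to a double bond.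

How hard should the climb be? The forecaster reasoned that an aldehyde was a poor dienophile beside an alkene with a strong acceptor. It reasoned too that no catalyst was present. It expected the donor diene and a polarized asynchronous path to lower the barrier relative to a plain diene.

And how much energy should the step release? The forecaster reasoned that two pi bonds would be traded for two sigma bonds and that a six-membered ring would close. It expected a downhill step all the same, with the strong carbonyl pi bond as the price.

How high is the saddle point, then? Unless something else is named, an energy here is an electronic energy at ωB97M-V/def2-TZVP on geometries from B3LYP-D3(BJ)/def2-SVP in the gas phase and a barrier is counted from the separated molecules. The calculation finds a barrier that comes to 20.5 kcal/mol in electronic energy above the separated molecules at ωB97M-V/def2-TZVP//B3LYP-D3(BJ)/def2-SVP in the gas phase. The blind forecast of 25.0 kcal/mol for the barrier in electronic energy above the separated molecules at ωB97M-V/def2-TZVP//B3LYP-D3(BJ)/def2-SVP in the gas phase was 4.5 kcal/mol too high.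

What happens to that number as the kind of energy changes? Zero-point energy comes in with a barrier that comes to 22.9 kcal/mol in electronic energy with zero-point energy above the separated molecules at ωB97M-V/def2-TZVP//B3LYP-D3(BJ)/def2-SVP in the gas phase. Enthalpy brings a barrier that comes to 21.9 kcal/mol in enthalpy above the separated molecules at ωB97M-V/def2-TZVP//B3LYP-D3(BJ)/def2-SVP in the gas phase. Free energy brings a barrier that comes to 36.9 kcal/mol in free energy (harmonic, 1 atm) above the separated molecules at ωB97M-V/def2-TZVP//B3LYP-D3(BJ)/def2-SVP in the gas phase.

The treatment of low modes after Grimme gives each vibration an entropy between that of a harmonic oscillator and that of a free rotor, closer to the rotor the softer the vibration, while zero-point energy and enthalpy stay harmonic. Treated this way, the low modes give a barrier that comes to 37.7 kcal/mol in free energy (low modes after Grimme, 1 atm) above the separated molecules at ωB97M-V/def2-TZVP//B3LYP-D3(BJ)/def2-SVP in the gas phase. The standard state comes next, and the harmonic count gives a barrier that comes to 35.0 kcal/mol in free energy (harmonic, 1 M) above the separated molecules at ωB97M-V/def2-TZVP//B3LYP-D3(BJ)/def2-SVP in the gas phase. The count with low modes after Grimme at that standard state gives a barrier that comes to 35.8 kcal/mol in free energy (low modes after Grimme, 1 M) above the separated molecules at ωB97M-V/def2-TZVP//B3LYP-D3(BJ)/def2-SVP in the gas phase.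

And from where else can the count start? From the complex the calculation has a barrier that comes to 23.4 kcal/mol in electronic energy above the complex of the two partners at ωB97M-V/def2-TZVP//B3LYP-D3(BJ)/def2-SVP in the gas phase. The same zero in free energy yields a barrier that comes to 27.1 kcal/mol in free energy (harmonic, 1 M) above the complex of the two partners at ωB97M-V/def2-TZVP//B3LYP-D3(BJ)/def2-SVP in the gas phase. With low modes after Grimme it yields a barrier that comes to 26.4 kcal/mol in free energy (low modes after Grimme, 1 M) above the complex of the two partners at ωB97M-V/def2-TZVP//B3LYP-D3(BJ)/def2-SVP in the gas phase.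

Where does the step lead? The step shows a reaction energy that comes to -29.1 kcal/mol in electronic energy between the minima at the two ends of the path at ωB97M-V/def2-TZVP//B3LYP-D3(BJ)/def2-SVP in the gas phase. It also shows a reaction energy that comes to -25.1 kcal/mol in electronic energy between the minima at the two ends of the path at B3LYP-D3(BJ)/def2-SVP in the gas phase. Finally comes a reaction energy that comes to -32.0 kcal/mol in electronic energy between the separate, relaxed molecules of the two sides at ωB97M-V/def2-TZVP//B3LYP-D3(BJ)/def2-SVP in the gas phase. The blind forecast of -16.0 kcal/mol for the reaction energy in electronic energy between the separate, relaxed molecules of the two sides at ωB97M-V/def2-TZVP//B3LYP-D3(BJ)/def2-SVP in the gas phase was 16.0 kcal/mol too high.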